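Take the step as drawn, `FC(F)(F)c1cccc([C@@H:3]2[N:5]=[C:8](C(F)(F)F)[CH2:2]2)c1>>FC(F)(F)c1cccc(/[CH:3]=[N:5]\[C:8](C(F)(F)F)=[CH2:2])c1`, and ask first what stands on the reacting atoms. The reactant is a four-membered ring of three carbons and one nitrogen. C3 carries one hydrogen and an aryl ring, and that aryl ring bears a trifluoromethyl group of its own. C8 carries a second trifluoromethyl group and is doubly bonded to N5. C2 is a methylene group between C8 and C3. One end of the breaking bond therefore carries the aryl ring, and the other carries only hydrogens, with the trifluoromethyl group on the neighbouring C8. As drawn, C2-C3 breaks, C2-C8 rises to a double bond, N5-C3 rises to a double bond, and C8-N5 drops to a single bond. The product is an open chain, and both trifluoromethyl groups remain in it. As drawn, from left to right, this step is a four-electron ring opening of a 1-azetine.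

What remains open cannot be read off a drawing. How high is the barrier? From which minimum is it counted? What happens to the number when only the level changes? What does a continuum medium do to it? And where does the step end?

Any number needs a stated convention: what follows is electronic energy at ωB97M-V/def2-TZVP on geometries from B3LYP-D3(BJ)/def2-SVP in the gas phase wherever nothing else is named, with each barrier counted from the reactant at its lowest located minimum. The step faces a barrier in electronic energy above the reactant at its lowest located minimum at ωB97M-V/def2-TZVP//B3LYP-D3(BJ)/def2-SVP in the gas phase that comes to 39.3 kcal/mol. What of the other starting point, the minimum that the path itself reaches at its reactant end? Here the step shows a barrier in electronic energy above the minimum at the reactant end of the path at ωB97M-V/def2-TZVP//B3LYP-D3(BJ)/def2-SVP in the gas phase that comes to 39.3 kcal/mol.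

Next, a sceptic holds the geometries fixed and changes the level alone. Keeping the structures of the saddle point and of the minima on both sides as B3LYP-D3(BJ)/def2-SVP gave them, the barrier in electronic energy above the reactant at its lowest located minimum in the gas phase is 33.9 kcal/mol at B3LYP-D3(BJ)/def2-SVP, 37.6 kcal/mol at PBE0-D3(BJ)/def2-TZVP, 40.4 kcal/mol at ωB97X-D/def2-SVP, 40.4 kcal/mol at ωB97X-D/def2-TZVP and 39.3 kcal/mol at ωB97M-V/def2-TZVP. How far does each level stand from the one that supplied the geometries? In the first comparison, set against B3LYP-D3(BJ)/def2-SVP, PBE0-D3(BJ)/def2-TZVP//B3LYP-D3(BJ)/def2-SVP raises the barrier, counted from the reactant at its lowest located minimum, by 3.7 kcal/mol, both in electronic energy in the gas phase. In the second, set against B3LYP-D3(BJ)/def2-SVP, ωB97X-D/def2-SVP//B3LYP-D3(BJ)/def2-SVP raises the barrier, counted from the reactant at its lowest located minimum, by 6.5 kcal/mol, both in electronic energy in the gas phase. In the third, set against B3LYP-D3(BJ)/def2-SVP, ωB97X-D/def2-TZVP//B3LYP-D3(BJ)/def2-SVP raises the barrier, counted from the reactant at its lowest located minimum, by 6.5 kcal/mol, both in electronic energy in the gas phase.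

One question remains about the barrier: does a continuum medium move it? For one medium, going from the gas phase to a conductor-like polarizable continuum model of acetonitrile at B3LYP-D3(BJ)/def2-SVP, in electronic energy, moves the barrier, counted from the reactant at its lowest located minimum, by 0.2 kcal/mol, which counts as about the same. With a second model of that medium, going from the gas phase to the SMD (solvation model based on density) continuum model of acetonitrile at B3LYP-D3(BJ)/def2-SVP, in electronic energy, raises the barrier, counted from the reactant at its lowest located minimum, by 1.2 kcal/mol. For the other medium, going from the gas phase to a conductor-like polarizable continuum model of toluene at B3LYP-D3(BJ)/def2-SVP, in electronic energy, moves the barrier, counted from the reactant at its lowest located minimum, by 0.1 kcal/mol, which counts as about the same. With its second model, going from the gas phase to the SMD (solvation model based on density) continuum model of toluene at B3LYP-D3(BJ)/def2-SVP, in electronic energy, raises the barrier, counted from the reactant at its lowest located minimum, by 1.1 kcal/mol.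

Where does the step lead? The step has a -3.0 kcal/mol reaction energy in electronic energy between the minima at the two ends of the path at ωB97M-V/def2-TZVP//B3LYP-D3(BJ)/def2-SVP in the gas phase. The path also shows a -9.0 kcal/mol reaction energy in electronic energy between the minima at the two ends of the path at B3LYP-D3(BJ)/def2-SVP in the gas phase.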